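The forecaster's first thought on seeing `[H]/[N:2]=[C:9](\N)[N:7]1C(=C)[CH:5]1[OH:1]` was that a three-membered nitrogen ring would open while a proton shifts. The structures themselves show what has to happen. N7 and C5 belong to the small ring, C5 carries the hydroxyl group made of O1 and H1, and N7 carries the amidine carbon C9, whose imine nitrogen is N2. In the product `C=C([N:7]=[C:9](N)[NH2:2])[CH:5]=[O:1]` the ring is gone. C5-N7 breaks, O1-H1 breaks and N2-H1 forms. C5-O1 rises to a double bond, C9-N7 rises to a double bond, and C9-N2 drops to a single bond. The atoms O1, H1, N2, C9, N7 and C5 make up a ring of six atoms at the transition state.

The forecaster reasoned that the opening of the small ring, the new carbonyl group and the conjugation of the product would drive the step hard. It reasoned that N2 would take up a proton readily, and, mistakenly, that negative character growing on N7 would be spread over C9, whereas resonance carries such charge to N2 and not to the carbon between them. The barrier was therefore expected to lie below that of an unassisted ring opening. The forecaster thought that it would still be appreciable, since a hydroxyl proton and a carbon-nitrogen single bond would have to be released in one motion. On the geometry, the forecaster argued that the ring bond should stretch readily, while the proton should stay close to oxygen. It reasoned that a neutral hydroxyl group would be a poor acid until C5 took on carbonyl character. At the transition state the ring bond was thus expected to be clearly elongated, and the bond from oxygen to the proton was expected to be only slightly stretched. The forecaster concluded that the transition state should lie early, since the step should release much energy and the proton's reorganisation should still lie ahead.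

The geometry comes before the energies. The ring bond starts out, by the calculation, with C5-N7 at 1.54 Å at the reactant end of the path, and the saddle point has C5-N7 at 1.81 Å at the transition state. On this length, the forecast of 2.05 Å for C5-N7 is 0.24 Å longer than the calculated value. The hydroxyl bond is the next to ask about. The calculation gives O1-H1 at 1.00 Å at the reactant end of the path and then O1-H1 at 1.06 Å at the transition state. On this length, the forecast of 1.10 Å for O1-H1 is 0.04 Å longer than the calculated value and counts as a hit. The acceptor side of the proton shift is described by N2-H1 at 1.53 Å, to be set beside N2-H1 at 1.02 Å at the product end of the path.

How far have the bonds come in terms of bond order? For what follows, charges are IAO charges and bond orders are Wiberg bond orders in the IAO basis, at B3LYP-D3(BJ)/def2-SVP. The calculation finds that C5-N7 has covered 32% of the way to its product bond order at the transition state. For the proton, O1-H1 has covered 19% of the way to its product bond order, and N2-H1 has covered 19% of the way to its product bond order. The calculation also gives a bond order of 1.26 for C5-O1 and a bond order of 1.13 for C9-N7, with a bond order of 1.57 for C9-N2. As to the course of the proton shift, along the path O1-H1 and N2-H1 change together, and the path has a single stage. Over the whole set, on average the three forming and breaking bonds stand at 23% of their change in bond order at the transition state. On the position of the saddle point, the blind forecast that the transition state would be early holds: the transition state is early.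

The energies remain. Here energies are given in electronic energy at M06-2X/def2-TZVP//B3LYP-D3(BJ)/def2-SVP in the gas phase, unless something else is named, and a barrier is counted from the minimum at the reactant end of the path. For the step as a whole the calculation gives a -32.5 kcal/mol reaction energy in electronic energy between the minima at the two ends of the path at M06-2X/def2-TZVP//B3LYP-D3(BJ)/def2-SVP in the gas phase. The height of the saddle point depends on the functional. The calculation gives a barrier in electronic energy above the minimum at the reactant end of the path at B3LYP-D3(BJ)/def2-SVP in the gas phase that comes to 2.2 kcal/mol. Another functional gives a barrier in electronic energy above the minimum at the reactant end of the path at ωB97M-V/def2-TZVP//B3LYP-D3(BJ)/def2-SVP in the gas phase that comes to 3.9 kcal/mol. The reference value of the calculation is a barrier in electronic energy above the minimum at the reactant end of the path at M06-2X/def2-TZVP//B3LYP-D3(BJ)/def2-SVP in the gas phase that comes to 4.9 kcal/mol. On the barrier, the blind forecast of 24.0 kcal/mol for the barrier in electronic energy above the minimum at the reactant end of the path at M06-2X/def2-TZVP//B3LYP-D3(BJ)/def2-SVP in the gas phase lies 19.1 kcal/mol over the calculated value.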